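Across `O=[C:4]1[CH2:6][C@@:7](c2cc(F)cc(F)c2)(C(F)(F)F)[O:1]1>>O=[C:4]=[CH2:6].Fc1cc(F)cc([C:7](C(F)(F)F)=[O:1])c1`, C6-C7 breaks and O1-C4 breaks, C6-C4 rises to a double bond and C7-O1 rises to a double bond, and no new connection between atoms is made. The starting material `O=[C:4]1[CH2:6][C@@:7](c2cc(F)cc(F)c2)(C(F)(F)F)[O:1]1` is a four-membered lactone: its ring runs from O1 to the carbonyl carbon C4, on to the methylene carbon C6, on to the quaternary carbon C7 and back to O1. C4 carries an exocyclic carbonyl oxygen that has no label and stays on C4 throughout. C7 bears a trifluoromethyl group and an aryl ring with two fluorine atoms, each meta to the carbon attached to C7; with O1 and C6 these make four different substituents, so C7 is a stereocentre as drawn. The two bonds that break are opposite edges of the lactone ring, so the ring comes apart into two fragments of two ring atoms each. C4 and C6 leave as `[CH2:6]=[C:4]=O`, a ketene in which C4 has double bonds to both its oxygen and C6, and C6 keeps its two hydrogens. O1 and C7 leave as `[O:1]=[C:7](c1cc(F)cc(F)c1)C(F)(F)F`, a ketone whose carbonyl carbon C7 keeps the trifluoromethyl group and the aryl ring. Neither fragment has a stereocentre. Every atom of the lactone reappears in one of the two fragments, and one molecule becomes two. Between the lactone and the fragments the calculation has one saddle point, and the question is how high it lies.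

Each number in a solvent rests on single points at the gas-phase geometries, in electronic energy at B3LYP-D3(BJ)/def2-SVP, and is set against the gas phase; the barrier is counted from the minimum at the reactant end of the path; up to 0.5 kcal/mol counts as about the same. The calculation puts the cleavage at a barrier of 53.1 kcal/mol in the gas phase. In the conductor-like model acetonitrile raises the barrier by 1.8 kcal/mol and toluene raises it by 1.0 kcal/mol. In SMD acetonitrile raises the barrier by 2.5 kcal/mol and toluene raises it by 1.3 kcal/mol. For acetonitrile SMD leaves the barrier 0.7 kcal/mol above the conductor-like model's, the larger of the two gaps between the models. C7 is the carbon that passes from four substituents to three. The charges are IAO charges. As drawn, the labelled atoms are the ring oxygen O1, the carbonyl carbon C4, the methylene carbon C6 and the substituted carbon C7, and at them C6-C7 and O1-C4 break and C6-C4 and C7-O1 rise to double bonds. The labelled atoms bear 0.29 e more charge, whatever its sign, at the transition state than at the reactant end of the path. Of every 100 steps computed alike whose labelled atoms bear over 0.10 e more charge, signs aside, at the transition state, acetonitrile in the conductor-like model lowers the barrier in 62, leaves it about the same in 21 and raises it in 17: this step is one of the 17 with the higher barrier; in SMD acetonitrile raises this step's barrier.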